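`C=C/[CH:5]=[N+:3](/C)[O-:9].CC(C)(Br)[CH:7]=[O:2]`

The ring in which the bonds change has five atoms, C5, N3, O9, C7 and O2, and the step is drawn as `C=C/[CH:5]=[N+:3](/C)[O-:9].CC(C)(Br)[CH:7]=[O:2]>>C=C[C@@H:5]1[N:3](C)[O:9][C@H:7](C(C)(C)Br)[O:2]1`. The step drawn here, read from left to right, is a 1,3-dipolar cycloaddition of a nitrone to a carbonyl group. On the left stand two molecules. The nitrone has a double bond between C5 and N3, a formal plus charge on N3 and a formal minus charge on O9. C5 bears a vinyl group and one hydrogen, and N3 bears a methyl group. The second molecule is an aldehyde with a double bond between C7 and O2. C7 bears one hydrogen and a carbon that holds a bromine atom and two methyl groups. On the right stands one uncharged molecule. Two bonds are new there: C5-O2 joins the nitrone carbon to the aldehyde oxygen, and O9-C7 joins the nitrone oxygen to the aldehyde carbon. C5-N3 drops to a single bond, and O2-C7 drops to a single bond. What is gone from the drawing is the second link of each of those two double bonds, along with both formal charges. The product is drawn with a set configuration at C5 and at C7, and each of these carbons is a stereocentre there. The level is B3LYP-D3(BJ)/def2-SVP in the gas phase, for geometries and harmonic frequencies too; both reaction energies are differences between the separate, relaxed molecules of the two sides, product side less reactant side; throughout this class two molecules become one. The electronic reaction energy of this step, -12.1 kcal/mol, becomes -8.4 kcal/mol with zero-point energy: the correction amounts to +3.7 kcal/mol. Every vibration keeps some energy even at absolute zero, its zero-point energy; where two molecules join, part of their translation and rotation turns into new vibrations, which add to the product side's zero-point energy. Whatever the class, over 22,029 computed steps in which two molecules become one, the largest with 28 non-hydrogen atoms, the corrections have their median at +4.5 kcal/mol; +3.4 kcal/mol to +5.6 kcal/mol holds four in five; for a similar step of a class not counted here: add 4.5 kcal/mol to its electronic reaction energy; margin 1.1 kcal/mol. That count is mostly of cycloadditions, though, and a whole class of any kind can lie outside its margin. Counting this class alone, 36 steps give a median correction of +3.9 kcal/mol, four in five between +3.4 kcal/mol and +4.5 kcal/mol; this step's own correction lies inside that range. To estimate the reaction energy with zero-point energy of a further step of this class, add 3.9 kcal/mol to its electronic reaction energy and allow 0.6 kcal/mol, as far as that range reaches from the median; what the margin covers is the correction's spread, not the error of a reaction energy. For this step the count of molecules alone leads to -7.6 kcal/mol, the calculation to -8.4 kcal/mol: a gap of 0.8 kcal/mol, inside the count's margin of 1.1 kcal/mol. By the class's median, -12.1 kcal/mol plus 3.9 kcal/mol, the estimate for this step is -8.2 kcal/mol: a gap of 0.2 kcal/mol to the computed -8.4 kcal/mol, inside the class's margin of 0.6 kcal/mol; of the two the class's rule lands nearer.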